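`N#Cc1cccc([C:5]2=[CH:3][CH2:7][CH2:1]2)c1`

C7-C1, C7-C3, C5-C1 and C3-C5 are the four bonds at stake in `N#Cc1cccc([C:5]2=[CH:3][CH2:7][CH2:1]2)c1>>N#Cc1cccc([C:5]([CH:3]=[CH2:7])=[CH2:1])c1`: one has to be broken, and three change their order.

As drawn, from left to right, this step is an electrocyclic ring opening of a cyclobutene.

What is the reactant? It is a cyclobutene, a four-membered ring of C5, C3, C7 and C1, with its one double bond between C3 and C5. C7 and C1 are the two methylene carbons of the ring, joined to each other by the single bond C7-C1.

What stands on that ring? C5 carries a benzene ring, and this benzene ring carries a cyano group meta to the point of attachment. C3 bears one hydrogen, C7 and C1 two each, and the ring has no further substituent.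

Which ring bond is lost? C7-C1 breaks, the bond across the ring from C3-C5. The four-membered ring is gone with it, and the four carbons remain linked in an open chain.

What happens to the other three bonds in the same step? C7-C3 rises to a double bond, C5-C1 rises to a double bond, and C3-C5 drops to a single bond.

Which bonds stay as drawn? Those of the benzene ring and the cyano group stay, and so does every carbon-hydrogen bond: each carbon has the same count of hydrogens on both sides, and reactant and product are isomers.

What is new in the product? It is an open-chain diene with methylene ends at C1 and C7, with the benzene ring on C5 and one hydrogen on C3.

Both barriers count from the reactant at its lowest located minimum, at B3LYP-D3(BJ)/def2-SVP in the gas phase, with geometries and harmonic frequencies of that level; in this class one molecule passes through the saddle point.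

Added here is the change in zero-point energy, the energy that a molecule's vibrations keep even at absolute zero.

In electronic energy 35.4 kcal/mol, with zero-point energy 33.6 kcal/mol: this reaction's correction comes to -1.8 kcal/mol.

208 reactions of the class are counted: their median correction is -1.8 kcal/mol, and four of five run from -2.1 kcal/mol to -1.6 kcal/mol.

A margin of 0.3 kcal/mol around the electronic barrier less 1.8 kcal/mol took in at least four in five of these reactions: keep it for a further reaction.

For this reaction the median correction gives 33.6 kcal/mol, the computed barrier 33.6 kcal/mol: a gap of 0.0 kcal/mol, inside the margin.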